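A forecaster working blind gets the structures, the bonds that change, the level, the medium and the question asked; it gets no number from the calculation. So begin where it began, with the drawing. The step on the page is `COC(=O)C[n:5]1[n:9][n:6][c:8](C(=O)OC)[n:2]1>>COC(=O)C[N-:5][N+:2]#[C:8]C(=O)OC.[N:9]#[N:6]`.

As drawn, from left to right, this step is a loss of dinitrogen from a 2,5-disubstituted tetrazole to a nitrile imine.

The reactant is a five-membered ring of four nitrogens and one carbon. Going round the ring, the atoms are N5, N9, N6, C8 and N2. N5 carries a methylene group with an ester on it, and C8 carries an ester group directly. Two ring bonds break, C8-N6 and N5-N9. N9 and N6 leave as dinitrogen, and N5, N2 and C8 stay behind as a chain. In that product C8-N2 is drawn as a triple bond, with a formal positive charge on N2 and a formal negative charge on N5.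

The forecaster reasoned that the step would give up the special stability of the ring in exchange for the triple bond of dinitrogen. It expected the whole step to be uphill, with a barrier that must exceed that cost. The forecaster judged the two ester groups to be of small help, and it concluded that the loss of the ring's stability would dominate the barrier. From that cost the forecaster inferred a figure for the barrier.

The forecaster reasoned that an uphill step ending in a high-energy product would reach its transition state late, with both ring bonds stretched. The forecaster mistakenly assumed that C8-N6 was the weaker of the two ring bonds, though a nitrogen-nitrogen bond such as N5-N9 is normally the weaker kind. From that assumption it reasoned that C8-N6 should stand longer than N5-N9 at the transition state. The forecaster guessed a length for each of the two.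

Now the optimised structures, beginning with the carbon-nitrogen bond. The computed ring starts with C8-N6 measuring 1.36 Å at the reactant end of the path, and then comes C8-N6 measuring 1.80 Å at the transition state. The forecast of 2.15 Å for C8-N6 was 0.35 Å too long.

The nitrogen-nitrogen bond gets the same treatment. The ring starts with N5-N9 measuring 1.33 Å at the reactant end of the path, and then comes N5-N9 measuring 2.30 Å at the transition state. The forecast of 1.95 Å for N5-N9 was 0.35 Å too short.

Lengths are one way of reading a saddle point, and the electrons give another. Charges are IAO charges and bond orders are Wiberg bond orders in the IAO basis, at B3LYP-D3(BJ)/def2-SVP. The two ring bonds that break show C8-N6 with a bond order of 0.49 at the transition state, beside N5-N9 with a bond order of 0.24. Inside the two fragments the same structure has C8-N2 with a bond order of 1.80, along with N9-N6 with a bond order of 2.62.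

How far along the path does that put the molecule? C8-N6 has covered 63% of the way to its product bond order, and N5-N9 has covered 82% of the way to its product bond order. On average the two breaking bonds stand at 73% of their change in bond order. The blind forecast that the transition state would be late holds: this is a late transition state.

As for the course of the path, along the path N5-N9 changes before C8-N6. The path runs in two stages through a single transition state, with no minimum between them. The atom that ends up with the formal negative charge is worth a look as well: the ring has a charge of 0.15 e on N5 at the reactant end of the path, and the saddle point has a charge of -0.18 e on N5 at the transition state.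

That leaves the energy, which is what a chemist planning this step wants to see. Unless something else is named, an energy here is an electronic energy with zero-point energy at PBE0-D3(BJ)/def2-TZVP on geometries from B3LYP-D3(BJ)/def2-SVP in the gas phase, and a barrier is counted from the reactant at its lowest located minimum. Comparing the two ends of the step, the calculation arrives at a reaction energy of 21.1 kcal/mol in electronic energy with zero-point energy between the separate, relaxed molecules of the two sides at PBE0-D3(BJ)/def2-TZVP//B3LYP-D3(BJ)/def2-SVP in the gas phase.

Now the climb itself, across several methods. The barrier in electronic energy with zero-point energy above the reactant at its lowest located minimum in the gas phase, always with the saddle point and the minima on both sides as optimised at B3LYP-D3(BJ)/def2-SVP, comes to 35.6 kcal/mol at B3LYP-D3(BJ)/def2-SVP, 35.3 kcal/mol at B3LYP/6-31G(d), 43.5 kcal/mol at ωB97X-D/6-311+G(d,p), 43.7 kcal/mol at ωB97X-D/def2-TZVP and 42.4 kcal/mol at PBE0-D3(BJ)/def2-TZVP. The blind forecast of 40.0 kcal/mol for the barrier in electronic energy with zero-point energy above the reactant at its lowest located minimum at PBE0-D3(BJ)/def2-TZVP//B3LYP-D3(BJ)/def2-SVP in the gas phase was 2.4 kcal/mol too low. For steps of this kind the more reliable ωB97M-V/def2-TZVP puts the reaction energy about 4 kcal/mol lower than PBE0-D3(BJ)/def2-TZVP does, which would make it about +17 kcal/mol with zero-point energy for this step.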